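`FC(F)(F)c1ccc(/[CH:7]=[CH:2]/[CH2:6][SiH3:8])cc1>>FC(F)(F)c1ccc([C@@H:7]([CH:2]=[CH2:6])[SiH3:8])cc1`

`c1ccc(O/[CH:7]=[CH:2]/[CH2:6][SiH3:8])cc1>>c1ccc(O[C@@H:7]([SiH3:8])[CH:2]=[CH2:6])cc1`

The two reactions drawn here belong to one class: read from left to right, each is a 1,3-silyl shift of an allylsilane.

The 4-(trifluoromethyl)phenyl member and the phenoxy member share a three-carbon chain, C7, C2 and C6, with a double bond between C7 and C2 and a silyl group, centred on Si8, attached to the methylene carbon C6. The same bonds change in both reactions: Si8-C7 forms and Si8-C6 breaks, carrying the silyl group from one end of the chain to the other. C2-C7 drops to a single bond, and C6-C2 rises to a double bond. The one group that is changed stands directly on C7, an atom that receives a new bond. In the 4-(trifluoromethyl)phenyl member, C7 is bonded to a carbon of a benzene ring, and the trifluoromethyl group occupies the ring position para to that attachment. In the phenoxy member, C7 is bonded to an oxygen atom, which links it to an unsubstituted benzene ring. No bond of either ring or of the trifluoromethyl group forms or breaks. Each product ends in a terminal double bond between C2 and C6. Its C7 bears one hydrogen, the silyl group, C2 and the changed group. C7 is a stereocentre in each product.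

One set of geometries, from the gas phase, serves both media; no lower barrier is named where the two lie within 1.0 kcal/mol; all barriers here are electronic energies from one level, B3LYP-D3(BJ)/def2-SVP; either member's barrier starts from the reactant at its lowest located minimum. For the 4-(trifluoromethyl)phenyl member the barrier in the gas phase is 47.5 kcal/mol, for the phenoxy member it is 53.4 kcal/mol: the 4-(trifluoromethyl)phenyl member has the lower barrier, by 5.9 kcal/mol. In a conductor-like polarizable continuum model of acetonitrile the barrier is 46.4 kcal/mol for the 4-(trifluoromethyl)phenyl member and 52.8 kcal/mol for the phenoxy member; the gap is 6.4 kcal/mol, and the lower barrier is the 4-(trifluoromethyl)phenyl member's. Going from the gas phase to the conductor-like model of acetonitrile, the barrier of the 4-(trifluoromethyl)phenyl member moves by -1.1 kcal/mol, that of the phenoxy member by -0.6 kcal/mol; taken as the phenoxy member's barrier less the 4-(trifluoromethyl)phenyl member's, the gap is +5.9 kcal/mol in the gas phase and +6.4 kcal/mol in the conductor-like model of acetonitrile, a move of 0.5 kcal/mol. With 245 pairs of 186 reactions of this class counted, barriers move by 1.1 kcal/mol in the median, gaps by 0.3 kcal/mol, each taken without its sign; in eight of ten pairs the gap moves by 0.9 kcal/mol at most; the order that is called in the gas phase, in 158 pairs, stands in the conductor-like model of acetonitrile in 152, is turned round in none and is too close to call in 6; the count takes in this pair too. If a further pair of this class is in question, the gap in the gas phase carries over to the conductor-like model of acetonitrile as it is, within 0.9 kcal/mol in eight cases of ten; against a gap's 0.3 kcal/mol, a barrier's own median move is 1.1 kcal/mol: twice as much or more; the 0.9 kcal/mol comes from the spread of the gaps' moves and says nothing of the error of the continuum model. Here the gap moves by 0.5 kcal/mol, which is within the allowance of 0.9 kcal/mol; and the order stands: the lower barrier is the 4-(trifluoromethyl)phenyl member's in the gas phase and in the conductor-like model of acetonitrile.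

How often such an estimate holds was counted on some computed cases of the class; for further cases it may hold less often.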